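Bonds to make and break, read off `[H]/N=[C:4](\[C:1](C)=[CH2:7])[C:8](C)(C)[NH2:2]>>C[C:1]([CH3:7])=[C:4]=N.C[C:8](C)=[NH:2]`: C7-H2 has to form, while N2-H2 and C8-C4 have to break. In this step a carbon-hydrogen bond forms, a carbon-carbon bond breaks, a hydrogen-nitrogen bond breaks, a carbon-carbon single bond becomes a double bond, a carbon-nitrogen single bond becomes a double bond and a carbon-carbon double bond becomes a single bond; the steps of its class, steps that start from one molecule, taken from two public data sets and computed anew, all share this pattern of bonds between the same elements. For the class it counts which bonds change and which of them share an atom, nothing else in the molecule; no member has more than 10 non-hydrogen atoms.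

The one molecule on the left, `[H]/N=[C:4](\[C:1](=[CH2:7])C)[C:8](C)(C)[NH2:2]`, is an open-chain imine built around C4. C4 carries a double bond to the imine nitrogen, which bears one hydrogen, and its two other neighbours are C1 and C8. C1 bears a methyl group and a double bond to C7, a terminal methylene carbon. C8 bears two methyl groups and the amino nitrogen N2, and H2 is one of the two hydrogens on N2. At the saddle point the reacting atoms N2, H2, C7, C1, C4 and C8 form a ring of six atoms. C8-N2 rises to a double bond, C1-C4 rises to a double bond and C7-C1 drops to a single bond. Two molecules come out. In `C[C:1]([CH3:7])=[C:4]=N`, a ketenimine, C7 is a new methyl carbon holding the former H2, C1 bears two methyl groups, and C4 stands between double bonds to C1 and to its nitrogen. In `C[C:8](C)=[NH:2]`, the imine of acetone, C8 bears its double bond to N2, and N2 is left with one hydrogen.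

On geometries from B3LYP-D3(BJ)/def2-SVP throughout: electronic energies in the gas phase, with barriers from the minimum at the reactant end of the path. 50.2 kcal/mol at B3LYP/def2-SVP, 50.1 kcal/mol at B3LYP-D3(BJ)/def2-SVP: this step's barrier moves by -0.1 kcal/mol between the two. The class's own record, 62 steps computed alike: a median move of -0.8 kcal/mol, eight of ten from -1.5 kcal/mol to -0.2 kcal/mol: this step lies over the upper end of that span. A next step of this class computed alike: its barrier at B3LYP/def2-SVP plus the class's median, give or take 0.7 kcal/mol, is what to expect at B3LYP-D3(BJ)/def2-SVP: it held in eight of ten or more of these steps. Taken as it is, this step's barrier at B3LYP/def2-SVP misses the one at B3LYP-D3(BJ)/def2-SVP by 0.1 kcal/mol; once the median is added the distance is 0.7 kcal/mol (the sum: 49.4 kcal/mol): within the allowance; on this step the median added makes the miss larger, not smaller; the allowance is the greater distance from the median to an end of the span, so a step past the end nearer the median may still lie within it. This step belongs to the 62 steps counted. This step's barrier is better taken from ωB97M-V/def2-TZVP, which on the same geometries gives 60.4 kcal/mol.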